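Six atoms make up the ring in which the bonds change, and the sceptic's first task is to name them from the drawing alone. The reaction as drawn is `CC(=O)N[c:6]1o[cH:8][cH:5][cH:1]1.C[C:4](C(=O)C(F)(F)F)=[CH2:9]>>CC(=O)N[C@:6]12O[C@H:8]([CH:5]=[CH:1]1)[C@@:4](C)(C(=O)C(F)(F)F)[CH2:9]2`. As drawn, from left to right, this step is a Diels-Alder reaction. Partner A is `CC(=O)N[c:6]1[cH:1][cH:5][cH:8]o1`, which bears C1, C5, C6 and C8, and partner B is `[CH2:9]=[C:4](C)C(=O)C(F)(F)F`, which bears C4 and C9.

Walk around the ring: C6, C1, C5, C8, C4, C9, and back to C6. Two bonds form, C6-C9 and C8-C4. In the product, C1-C5 has risen to a double bond, while C6-C1, C5-C8 and C9-C4 have each dropped to a single bond. What sits on these atoms? C6 carries the acetylamino group, and the ring oxygen joins C6 to C8, a link that survives as the bridge of the product. C4 carries a methyl group and the trifluoroacetyl group, and C9 is a methylene end. The drawing stops there; it gives no geometry for the moment of bond making.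

The transition state found in the calculation is exo, with trifluoroacetyl as the reference group, and it has 1.90 Å for C6-C9 and 2.44 Å for C8-C4 at the transition state. Lengths alone leave the progress of each bond open. Charges are IAO charges and bond orders are Wiberg bond orders in the IAO basis, at B3LYP-D3(BJ)/def2-SVP. How far has each new bond come? The bond order of C8-C4 at the transition state, 0.25, is smaller than that of C6-C9, 0.55. Measured against the product, C6-C9 has covered 59% of the way to its product bond order at the transition state, and C8-C4 has covered 28% of the way to its product bond order. Does one of them lead along the path? Along the path C6-C9 changes before C8-C4. Does the path break into separate stages? Along the path the bonds change in one stage.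

What of the old bonds in partner A? The same structure has a bond order of 1.56 for C1-C5 at the transition state, a bond order of 1.17 for C6-C1 and a bond order of 1.32 for C5-C8. In partner B, the calculation finds a bond order of 1.31 for C9-C4. Where between reactant and product does this structure lie? The transition state is central.

Which partner gives electrons? Here partner A has given up 0.23 e of charge at the transition state, and partner B has taken up 0.23 e of charge at the transition state.

Energies are the next thing to establish, and their convention needs stating: energies are given in electronic energy with zero-point energy at ωB97M-V/def2-TZVP//B3LYP-D3(BJ)/def2-SVP in the gas phase and a barrier is counted from the separated molecules, unless something else is named. What does it cost to bend each partner into shape? The electronic distortion energy of partner A at B3LYP-D3(BJ)/def2-SVP in the gas phase, 23.2 kcal/mol, is larger than that of partner B, 15.5 kcal/mol. Does the attraction between the bent partners pay that bill? The 23.2 kcal/mol of electronic energy to distort partner A, the 15.5 kcal/mol of electronic energy to distort partner B and the electronic interaction energy of -26.6 kcal/mol between them add up to the barrier of 12.1 kcal/mol in electronic energy above the separated molecules at B3LYP-D3(BJ)/def2-SVP in the gas phase.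

How high is the barrier at the stated level? The calculation arrives at a barrier that comes to 18.0 kcal/mol above the separated molecules, in electronic energy with zero-point energy at ωB97M-V/def2-TZVP//B3LYP-D3(BJ)/def2-SVP in the gas phase. Where does the step end? It closes with a reaction energy of -9.8 kcal/mol between the separate, relaxed molecules of the two sides, in electronic energy with zero-point energy at ωB97M-V/def2-TZVP//B3LYP-D3(BJ)/def2-SVP in the gas phase.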